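`C[C:10]1=[CH:3][CH2:9][S:6](=O)(=O)[CH2:8][CH:2]=[C:5]1C(F)(F)F`

How can one step have several barriers, and which number is the barrier?

One saddle point can carry several correct numbers, so let us begin with the drawing and build up to them. S6 carries two oxygen atoms and is bonded to the methylene carbons C8 and C9. C8 is bonded to C2, and C2 is double-bonded to C5, which bears the trifluoromethyl group. On the other side, C9 is bonded to C3, and C3 is double-bonded to C10, which bears a methyl group. C5 and C10 are bonded to each other. The ring of the reactant has seven atoms.

The reaction as drawn is `C[C:10]1=[CH:3][CH2:9][S:6](=O)(=O)[CH2:8][CH:2]=[C:5]1C(F)(F)F>>C/[C:10]([CH:3]=[CH2:9])=[C:5](\C(F)(F)F)[CH:2]=[CH2:8].O=[S:6]=O`. C9-S6 and C8-S6 break. C9-C3, C10-C5 and C2-C8 each rise to a double bond, while C3-C10 and C5-C2 drop to a single bond.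

The step drawn here, read from left to right, is a cheletropic loss of sulfur dioxide from a 2,7-dihydrothiepine 1,1-dioxide to a hexa-1,3,5-triene whose middle double bond is cis along the chain.

In the triene that forms, the chain runs cis through the middle double bond, so the two other groups on that bond, one of them a methyl group, stand cis to each other; whether the bond is labelled E or Z depends only on the priority ranks of its groups.

How high does this step climb? Does that height stay put when we change the kind of energy, the method or the medium? And where does the step end?

We need a convention before we can speak of height: the level here is ωB97M-V/def2-TZVP//B3LYP-D3(BJ)/def2-SVP in the gas phase and the kind of energy electronic energy, save where another is named; a barrier is measured from the reactant at its lowest located minimum. The calculation finds a 40.3 kcal/mol barrier at ωB97M-V/def2-TZVP//B3LYP-D3(BJ)/def2-SVP in the gas phase, in electronic energy, above the reactant at its lowest located minimum.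

Now let us change the kind of energy, one term at a time. Zero-point energy is the vibrational energy that a molecule keeps even in its lowest vibrational state. With that term included, the step has a 37.2 kcal/mol barrier at ωB97M-V/def2-TZVP//B3LYP-D3(BJ)/def2-SVP in the gas phase, in electronic energy with zero-point energy, above the reactant at its lowest located minimum. Enthalpy comes next, with a 38.0 kcal/mol barrier at ωB97M-V/def2-TZVP//B3LYP-D3(BJ)/def2-SVP in the gas phase, in enthalpy, above the reactant at its lowest located minimum. Free energy brings a 35.7 kcal/mol barrier at ωB97M-V/def2-TZVP//B3LYP-D3(BJ)/def2-SVP in the gas phase, in free energy (harmonic, 1 atm), above the reactant at its lowest located minimum. The low modes receive their own treatment in a 36.1 kcal/mol barrier at ωB97M-V/def2-TZVP//B3LYP-D3(BJ)/def2-SVP in the gas phase, in free energy (low modes after Grimme, 1 atm), above the reactant at its lowest located minimum. The standard state is the last choice here, and the two treatments then stand at a 35.7 kcal/mol barrier at ωB97M-V/def2-TZVP//B3LYP-D3(BJ)/def2-SVP in the gas phase, in free energy (harmonic, 1 M), above the reactant at its lowest located minimum and a 36.1 kcal/mol barrier at ωB97M-V/def2-TZVP//B3LYP-D3(BJ)/def2-SVP in the gas phase, in free energy (low modes after Grimme, 1 M), above the reactant at its lowest located minimum.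

Next, hold the structures still and change the method. Keeping the structures of the saddle point and of the minima on both sides as B3LYP-D3(BJ)/def2-SVP gave them, the barrier in electronic energy above the reactant at its lowest located minimum in the gas phase is 23.5 kcal/mol at B3LYP-D3(BJ)/def2-SVP, 28.5 kcal/mol at B3LYP-D3(BJ)/def2-TZVP, 37.5 kcal/mol at M06-2X/def2-TZVP, 32.4 kcal/mol at PBE0-D3(BJ)/def2-SVP and 40.3 kcal/mol at ωB97M-V/def2-TZVP. With the functional kept, set against B3LYP-D3(BJ)/def2-SVP, B3LYP-D3(BJ)/def2-TZVP//B3LYP-D3(BJ)/def2-SVP raises the barrier, counted from the reactant at its lowest located minimum, by 5.0 kcal/mol, both in electronic energy in the gas phase. With the basis set kept, set against B3LYP-D3(BJ)/def2-SVP, PBE0-D3(BJ)/def2-SVP//B3LYP-D3(BJ)/def2-SVP raises the barrier, counted from the reactant at its lowest located minimum, by 8.9 kcal/mol, both in electronic energy in the gas phase. With both changed, set against B3LYP-D3(BJ)/def2-SVP, M06-2X/def2-TZVP//B3LYP-D3(BJ)/def2-SVP raises the barrier, counted from the reactant at its lowest located minimum, by 14.0 kcal/mol, both in electronic energy in the gas phase.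

Last comes the medium: two solvents, each in two continuum models. Going from the gas phase to a conductor-like polarizable continuum model of acetonitrile at B3LYP-D3(BJ)/def2-SVP, in electronic energy, raises the barrier, counted from the reactant at its lowest located minimum, by 1.2 kcal/mol. With the other model, going from the gas phase to the SMD (solvation model based on density) continuum model of acetonitrile at B3LYP-D3(BJ)/def2-SVP, in electronic energy, raises the barrier, counted from the reactant at its lowest located minimum, by 1.2 kcal/mol. For the second solvent, going from the gas phase to a conductor-like polarizable continuum model of toluene at B3LYP-D3(BJ)/def2-SVP, in electronic energy, moves the barrier, counted from the reactant at its lowest located minimum, by 0.8 kcal/mol, which counts as about the same. With its other model, going from the gas phase to the SMD (solvation model based on density) continuum model of toluene at B3LYP-D3(BJ)/def2-SVP, in electronic energy, moves the barrier, counted from the reactant at its lowest located minimum, by 0.5 kcal/mol, which counts as about the same.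

That leaves the place where the step leads. The path shows a reaction energy of 16.2 kcal/mol at B3LYP-D3(BJ)/def2-SVP in the gas phase, in electronic energy, between the minima at the two ends of the path. It also shows a reaction energy of 25.3 kcal/mol at ωB97M-V/def2-TZVP//B3LYP-D3(BJ)/def2-SVP in the gas phase, in electronic energy, between the minima at the two ends of the path.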